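`[CH:7]#[CH:8].C[BH:2]C`

On the alkyne, C7 and C8 each carry one hydrogen and no other group; on the borane, B2 carries two methyl groups and H2. The step as drawn is `[CH:7]#[CH:8].C[BH:2]C>>C[B:2](C)[CH:7]=[CH2:8]`. As drawn, from left to right, this step is a hydroboration of an alkyne by a free monomeric borane, boron and hydrogen adding to one side over four centres. The alkyne is acetylene, with a triple bond between its two carbons, and the borane is dimethylborane, with three atoms on boron and a formal charge of zero. H2 moves from boron to carbon: B2-H2 breaks and C8-H2 forms. On the other alkyne carbon, C7-B2 forms. C7-C8 is drawn as a double bond on the product side. The product is dimethylvinylborane, in which C7 now bears B2 and one hydrogen, C8 bears two hydrogens, and B2 bears two methyl groups and C7. Counted from the separated molecules: electronic energies, gas phase, geometries from B3LYP-D3(BJ)/def2-SVP throughout. This step's barrier is 6.8 kcal/mol at B3LYP/def2-SVP and 2.4 kcal/mol at B3LYP-D3(BJ)/def2-SVP: it moves by -4.4 kcal/mol. For that change the class's median is -6.1 kcal/mol over 67 steps computed alike; eight of ten lie between -8.1 kcal/mol and -5.0 kcal/mol; this step lies over the upper end of that span. Take the barrier at B3LYP/def2-SVP of a next step computed alike and add the median of its class; the barrier at B3LYP-D3(BJ)/def2-SVP should lie within 2.0 kcal/mol of that: of the steps counted, eight of ten or more bear that out. This step's own barriers, 6.8 kcal/mol at B3LYP/def2-SVP and 2.4 kcal/mol at B3LYP-D3(BJ)/def2-SVP, differ by 4.4 kcal/mol; the class's median added gives a sum of 0.7 kcal/mol, 1.7 kcal/mol away: within the allowance; the allowance is the greater distance from the median to an end of the span, so a step past the end nearer the median may still lie within it. This step is one of the 67 steps counted.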